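Two bonds are at stake in `c1cc(ccc1/N=N/c1c(n[nH][c:6]1[O-:2])-c1ccc(cc1)[N+](=O)[O-])OC.[CH2:8](C=C)[Br:9]>>c1cc(/N=N/c2c(-c3ccc([N+]([O-])=O)cc3)n[nH][c:6]2[O:2][CH2:8]C=C)ccc1OC.[Br-:9]`: O2-C8 forms and C8-Br9 breaks. In the substrate O2 carries the formal negative charge and stands on C6. In the allyl bromide C8 is the methylene carbon that bears Br9. In the product O2 is bonded to both C6 and C8, and Br9 is a bromide ion. The drawing shows a halide displacement at carbon by an aryloxide.

How high is the barrier of this step, and is that height one number or several? The neural network potential OrbMol v2 yielded the coordinates and energies. Throughout, the measure is gas-phase electronic energy, from the isolated molecules, where nothing else is named. The calculation gives the step a 5.7 kcal/mol barrier, in electronic energy, above the separated molecules. One starting conformer underlies the barrier.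

What becomes of that figure when the kind of energy changes? The comparison here runs from bare electronic energy to free energy, with the low modes treated after Grimme. In that treatment each vibration's entropy lies between that of a harmonic oscillator and that of a free rotor, and the softer the vibration, the closer to the rotor, while zero-point energy and enthalpy stay harmonic. Free energy (298 K and 1 atm, low modes treated after Grimme) in place of electronic energy lifts the barrier from the separated molecules by 14.4 kcal/mol. The step then faces a 20.1 kcal/mol barrier, in free energy, above the separated molecules.

Does the height change with the zero of the count? Two reactants offer two zeros: the molecules apart, and the pair joined in the minimum on the reactant side. The second zero gives an 18.1 kcal/mol barrier, in electronic energy, above the complex of both partners. From the two partners' complex the electronic barrier is 12.4 kcal/mol higher than from the separated molecules. In free energy the same zero gives a 19.1 kcal/mol barrier, in free energy, above the complex of the two partners. The potential approximates ωB97M-V in def2-TZVPD.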